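`COC(=O)[N-:4][N+:6](C)=[CH2:8].C[CH:7]=[CH2:5]>>COC(=O)[N:4]1[N:6](C)[CH2:8][CH2:5][C@H:7]1C`

`COC(=O)[N-:4][N+:6](C)=[CH2:8].NC(=O)[CH:7]=[CH2:5]>>COC(=O)[N:4]1[N:6](C)[CH2:8][CH2:5][C@H:7]1C(N)=O`

The pair shown is made of two reactions of a single class: each time, from left to right as drawn, a 1,3-dipolar cycloaddition of an azomethine imine to an alkene.

Both members have one left-hand partner in common, the azomethine imine `[CH2:8]=[N+:6](C)[N-:4]C(=O)OC`, in which N4 carries the methoxycarbonyl group and a formal negative charge, while N6 carries a methyl group, a formal positive charge and a double bond to the methylene carbon C8. The second partner on the left-hand side is a terminal alkene with the double bond C5-C7, where C5 is a methylene end and C7 bears one hydrogen and one further group. In the methyl member this alkene is `[CH2:5]=[CH:7]C`; in the carbamoyl member it is `[CH2:5]=[CH:7]C(N)=O`. The right-hand side of each member is one neutral molecule with a five-membered ring that holds two adjacent nitrogen atoms: `COC(=O)[N:4]1[C@H:7](C)[CH2:5][CH2:8][N:6]1C` for the methyl member and `COC(=O)[N:4]1[C@H:7](C(N)=O)[CH2:5][CH2:8][N:6]1C` for the carbamoyl member. This ring has two new bonds, C8-C5 and N4-C7. C8-N6 drops to a single bond, C5-C7 drops to a single bond, and the formal charges on N4 and N6 are gone. The one group that is changed is the group on C7: methyl in the methyl member, carbamoyl in the carbamoyl member. On both sides of each reaction it stands directly on C7, an atom whose bonds change.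

Right-hand side less left-hand side, taken between the separate, relaxed molecules of the two sides: that is either member's reaction energy; neither the kind of energy nor the level changes: each number is an electronic reaction energy at B3LYP-D3(BJ)/def2-SVP; which member has the lower, that is the more negative, reaction energy is said only for differences above 1.0 kcal/mol; the same structures, those optimised in the gas phase, are used in both media. For the reaction energy in the gas phase the calculation returns -50.8 kcal/mol for the methyl member and -57.0 kcal/mol for the carbamoyl member; the carbamoyl member's reaction energy is the lower of the two, by 6.2 kcal/mol. The reaction energies in a conductor-like polarizable continuum model of toluene are -48.6 kcal/mol (the methyl member) and -52.5 kcal/mol (the carbamoyl member): the carbamoyl member is lower in reaction energy by 3.9 kcal/mol. The difference, the carbamoyl member's reaction energy less the methyl member's, is itself a reaction energy: that of a formal exchange, the carbamoyl member's reaction run forwards and the methyl member's run backwards. The shifts from the gas phase to the conductor-like model of toluene are +2.2 kcal/mol (the methyl member) and +4.5 kcal/mol (the carbamoyl member); the difference between the two changes by 2.3 kcal/mol, from -6.2 kcal/mol to -3.9 kcal/mol. In this class, where 288 pairs of 303 reactions are counted, 0.4 kcal/mol is the median size of a difference's change, 2.9 kcal/mol that of a reaction energy's shift; in eight pairs out of ten the change is 0.8 kcal/mol or less; of 200 pairs with a lower member in the gas phase, that member is still the lower in the conductor-like model of toluene in 184, the other one in none, and the call is too close in 16; this pair is one of the pairs counted for the class. If a pair is a new one of this class, estimate the difference in the conductor-like model of toluene by the one in the gas phase; eight times out of ten the two lie within 0.8 kcal/mol; of the 200 ranked pairs the ranking survives in 184; for a single reaction energy the median shift is 2.9 kcal/mol: at least twice a difference's 0.4 kcal/mol; the 0.8 kcal/mol reflects how the differences scatter, not how accurate the continuum model is. This pair: a change of 2.3 kcal/mol in the difference, outside the 0.8 kcal/mol that covers eight pairs in ten; and the carbamoyl member keeps the lower reaction energy from the gas phase to the conductor-like model of toluene.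

How often such an estimate holds was counted on some computed cases of the class; for further cases it may hold less often.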